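`N#Cc1cccc([C@H:5]2[CH:7]=[C:9](C(F)(F)F)[O:4]2)c1>>N#Cc1cccc(/[CH:5]=[CH:7]/[C:9](C(F)(F)F)=[O:4])c1`

`C[Si](C)(C)[C@H:5]1[CH:7]=[C:9](C(F)(F)F)[O:4]1>>C[Si](C)(C)/[CH:5]=[CH:7]/[C:9](C(F)(F)F)=[O:4]`

Taken from left to right as drawn, the one reaction is a four-electron ring opening of a 2H-oxete and so is the other.

One thing differs between the two reactions: the group on C5, which is 3-cyanophenyl in the 3-cyanophenyl member and trimethylsilyl in the trimethylsilyl member. Left-hand side, both members: a four-membered ring of one oxygen and three carbons, with one double bond in the ring. Labels for that ring: O4 is bonded to C5 and C9, C5 to C7, and C7 to C9 by the double bond. C9 carries the trifluoromethyl group; C5 carries a hydrogen and the group that varies. Right-hand side, both members: an open chain, a ketone with C9 as its carbonyl carbon, and a carbon-carbon double bond between C7 and C5, drawn trans.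

Note the bond changes once, since they are the same in both. O4-C5 breaks, which opens the ring. O4-C9 rises to a double bond. C7-C5 rises to a double bond. C9-C7 drops to a single bond. No new pair of atoms gets joined.

Where the varied group sits: directly on C5, an atom whose bonds change, on both sides of both reactions. In the 3-cyanophenyl member a benzene ring carbon is attached to C5, and the cyano group stands meta to that carbon, further off. In the trimethylsilyl member a silicon atom bearing three methyl groups is attached to C5.

The four reaction energies are computed at B3LYP-D3(BJ)/def2-SVP for the gas phase; which member has the lower, that is the more negative, reaction energy is said only for differences above 1.0 kcal/mol; reactants and products keep the structures optimised at B3LYP-D3(BJ)/def2-SVP, where their harmonic frequencies are computed as well; either member's reaction energy is a difference between the reactant and the product, each at its lowest located minimum: right-hand side less left-hand side; the conditions behind a free energy are an ideal gas at 1 atm for each molecule, and 298.15 K.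

In electronic energy the reaction energy of the 3-cyanophenyl member is -32.1 kcal/mol and that of the trimethylsilyl member -27.7 kcal/mol: the 3-cyanophenyl member is lower in reaction energy by 4.4 kcal/mol.

Taken in free energy, the reaction energy is -33.2 kcal/mol in the 3-cyanophenyl member's case and -29.3 kcal/mol in the trimethylsilyl member's: the 3-cyanophenyl member is lower in reaction energy by 3.9 kcal/mol.

The trimethylsilyl member's reaction energy less the 3-cyanophenyl member's equals the energy of an exchange on paper, in which the trimethylsilyl member's reaction runs forwards and the 3-cyanophenyl member's backwards.

From electronic energy to free energy, -1.1 kcal/mol is the shift of the 3-cyanophenyl member's reaction energy and -1.6 kcal/mol that of the trimethylsilyl member's; the difference between the two changes by 0.5 kcal/mol, from +4.4 kcal/mol to +3.9 kcal/mol.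

Within the class (368 counted pairs from 264 reactions), 0.4 kcal/mol is the median size of a difference's change, 1.4 kcal/mol that of a reaction energy's shift; in eight pairs out of ten the change is 0.7 kcal/mol or less; a lower member can be named in electronic energy in 303 pairs: in free energy the same member is lower in 290, the other in none, and the call is too close in 13; this pair is part of that count.

If a further pair from the class is to be judged, take the difference in free energy to be its value in electronic energy: within 0.7 kcal/mol of that value eight times out of ten; of the 303 ranked pairs the ranking survives in 290; the 0.4 kcal/mol of a difference compares with 1.4 kcal/mol for a reaction energy on its own: at least double; the accuracy of the harmonic treatment is not what these counts test.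

Carried over unchanged, this pair's difference would be off by 0.5 kcal/mol, within the 0.7 kcal/mol allowed; in electronic energy as in free energy, the lower reaction energy belongs to the 3-cyanophenyl member.

How often such an estimate holds was counted on some computed cases of the class; for further cases it may hold less often.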